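Bonds to make and bonds to break: look at `CS[C:2](=[S:7])[O:3][C@@H:6](C(N)=O)[CH3:4]>>CS[C:2]([SH:7])=[O:3].NC(=O)[CH:6]=[CH2:4]` and you need H4-S7 made, H4-C4 broken and C6-O3 broken. As drawn, from left to right, this step is a Chugaev elimination. What is the reactant? It is a xanthate ester, `CS[C:2](=[S:7])[O:3][C@H:6]([CH3:4])C(N)=O`. Start at C2, the central carbon of the xanthate. It bears three things: the thione sulfur S7 by a double bond, a methylthio group, and O3 by a single bond. Where does O3 lead? To C6, a stereocentre as drawn. C6 bears one hydrogen, a primary amide group and the methyl carbon C4. And where do you find H4? It is one of the three hydrogens on C4. The atom that has to take it is S7, at the other end of the xanthate. How many atoms take part? Six: S7, C2, O3, C6, C4 and H4. At the saddle point these reacting atoms form a ring of six atoms, with the amide carbonyl group s-cis to the forming C4-C6 double bond. Neither the methylthio group nor the amide group has a bond that changes. What comes out? Two molecules: on one side `CS[C:2](=[O:3])[SH:7]`, on the other acrylamide, `[CH2:4]=[CH:6]C(N)=O`. In the first, O3-C2 rises to a double bond, C2-S7 drops to a single bond, and S7 now bears the former H4 as a thiol hydrogen. In the second, C4-C6 rises to a double bond, C6 bears its amide group and one hydrogen, and C4 is a methylene end. Geometries from B3LYP-D3(BJ)/def2-SVP; on them electronic energies in the gas phase, barriers from the reactant at its lowest located minimum. At B3LYP/def2-SVP this step's barrier is 37.9 kcal/mol, at B3LYP-D3(BJ)/def2-SVP 37.7 kcal/mol: a move by -0.2 kcal/mol. The class's own record, 105 steps computed alike: a median move of -0.4 kcal/mol, eight of ten from -1.7 kcal/mol to +0.7 kcal/mol: this step lies inside that span. The class's median move, -0.4 kcal/mol, is small: what counts on a next step of this class computed alike is the allowance: the barrier at B3LYP/def2-SVP with the median added came within 1.3 kcal/mol of the barrier at B3LYP-D3(BJ)/def2-SVP in eight of ten or more of these steps. This step's own sum, 37.5 kcal/mol, misses its barrier at B3LYP-D3(BJ)/def2-SVP by 0.2 kcal/mol: within the allowance; with nothing added the two barriers lie 0.2 kcal/mol apart; this step is one of the 105 steps counted.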